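`[CH2:7]=[S+:3][O-:8].O=C/[CH:5]=[CH:6]/c1ccco1`

Gathered at the board, we begin with the groups: the formyl group sits on C5 and the furan ring on C6 of the alkene, while the methylene end C7 stands on S3, which carries O8, in the step as we draw it: `[CH2:7]=[S+:3][O-:8].O=C/[CH:5]=[CH:6]/c1ccco1>>O=C[C@H:5]1[O:8][S:3][CH2:7][C@@H:6]1c1ccco1`. The step drawn here, read from left to right, is a 1,3-dipolar cycloaddition of a sulfine (a thiocarbonyl oxide) to an alkene. Two bonds form, C7-C6 and O8-C5, so a ring of five atoms closes with S3 inside it. C7-S3 drops to a single bond, and C6-C5 drops to a single bond as well. The saddle point in front of us is exo, with the formyl group s-cis to the reacting C6-C5 double bond.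

Now we ask what "the barrier" of this one saddle point is. How high does it stand? From which starting point do we count? What happens to the number when the energy method changes on the same geometries, and when a continuum medium surrounds the molecules?

Unless something else is named, an energy here is an electronic energy at ωB97M-V/def2-TZVP on geometries from B3LYP-D3(BJ)/def2-SVP in the gas phase, and a barrier is counted from the separated molecules. With that, we get a 19.8 kcal/mol barrier in electronic energy above the separated molecules at ωB97M-V/def2-TZVP//B3LYP-D3(BJ)/def2-SVP in the gas phase.

Two partners offer a second starting point: the complex that they form. Starting from that complex, we write down a 23.6 kcal/mol barrier in electronic energy above the complex of the two partners at ωB97M-V/def2-TZVP//B3LYP-D3(BJ)/def2-SVP in the gas phase. Let us also look at the gap between the two zeros on the geometries' own footing. Counted from the complex of the two partners the barrier in electronic energy at B3LYP-D3(BJ)/def2-SVP in the gas phase is 7.5 kcal/mol higher than counted from the separated molecules. One caution: in a basis of this size each partner borrows the other's basis functions once the two are close, which lowers the complex and the transition state by a few kcal/mol against the separated molecules (basis-set superposition).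

Now we turn to the level of theory. Every structure stays where it is, and only the method that evaluates its energy changes. With the saddle point and the minima on both sides kept as optimised at B3LYP-D3(BJ)/def2-SVP, the barrier in electronic energy above the separated molecules in the gas phase comes to 8.8 kcal/mol at B3LYP-D3(BJ)/def2-SVP, 7.7 kcal/mol at PBE0-D3(BJ)/def2-SVP, 17.0 kcal/mol at PBE0-D3(BJ)/def2-TZVP, 22.9 kcal/mol at ωB97X-D/def2-TZVP and 19.8 kcal/mol at ωB97M-V/def2-TZVP. We read each shift against the level that produced the geometries. First, in electronic energy in the gas phase, the change from B3LYP-D3(BJ)/def2-SVP to PBE0-D3(BJ)/def2-SVP//B3LYP-D3(BJ)/def2-SVP lowers the barrier, counted from the separated molecules, by 1.2 kcal/mol. Next, in electronic energy in the gas phase, the change from B3LYP-D3(BJ)/def2-SVP to PBE0-D3(BJ)/def2-TZVP//B3LYP-D3(BJ)/def2-SVP raises the barrier, counted from the separated molecules, by 8.2 kcal/mol. Then, in electronic energy in the gas phase, the change from B3LYP-D3(BJ)/def2-SVP to ωB97X-D/def2-TZVP//B3LYP-D3(BJ)/def2-SVP raises the barrier, counted from the separated molecules, by 14.1 kcal/mol.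

Last on the board is what surrounds the molecules. Going from the gas phase to a conductor-like polarizable continuum model of acetonitrile at B3LYP-D3(BJ)/def2-SVP, in electronic energy, raises the barrier, counted from the separated molecules, by 4.3 kcal/mol, while going from the gas phase to the SMD (solvation model based on density) continuum model of acetonitrile at B3LYP-D3(BJ)/def2-SVP, in electronic energy, raises the barrier, counted from the separated molecules, by 2.9 kcal/mol. For the other solvent, going from the gas phase to a conductor-like polarizable continuum model of toluene at B3LYP-D3(BJ)/def2-SVP, in electronic energy, raises the barrier, counted from the separated molecules, by 2.2 kcal/mol, while going from the gas phase to the SMD (solvation model based on density) continuum model of toluene at B3LYP-D3(BJ)/def2-SVP, in electronic energy, raises the barrier, counted from the separated molecules, by 1.6 kcal/mol.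

What remains is where the step leads: the ring `O=C[C@H:5]1[O:8][S:3][CH2:7][C@@H:6]1c1ccco1`, with its formyl group on C5 and its furan ring on C6. The step has a -25.1 kcal/mol reaction energy in electronic energy between the minima at the two ends of the path at ωB97M-V/def2-TZVP//B3LYP-D3(BJ)/def2-SVP in the gas phase. It shows a -27.6 kcal/mol reaction energy in electronic energy between the minima at the two ends of the path at B3LYP-D3(BJ)/def2-SVP in the gas phase.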